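`C[Si](C)(C)[C:9]#[N+:1][O-:8].C[C:4](F)=[CH2:2]`

Student: I have a barrier for this step at one level of theory; what do other levels make of the same saddle point?

Tutor: Look at the ring of atoms in which the bonds change. At the saddle point it has five atoms: C9, N1 and O8 from `C[Si](C)(C)[C:9]#[N+:1][O-:8]`, and C4 and C2 from `[CH2:2]=[C:4](C)F`. In the first molecule, C9 carries the trimethylsilyl group, N1 has a formal positive charge and O8 a formal negative charge. In the second, C4 carries the methyl group and the fluorine, and C2 is the methylene end. As drawn, from left to right, this step is a 1,3-dipolar cycloaddition of a nitrile oxide to an alkene. Two new bonds are needed: C9-C2 forms, and O8-C4 forms. C2-C4 drops to a single bond, and C9-N1 drops to a double bond. The product carries neither formal charge, and its drawn ring holds five atoms.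

The saddle point and the minima on both sides were optimised at B3LYP-D3(BJ)/def2-SVP. The levels M06-2X/6-31G(d) and ωB97X-D/def2-SVP are single points on those geometries. Two questions are open. What does each of these two levels do to the barrier? And how high is the barrier at each of the three levels?

What follows is electronic energy at B3LYP-D3(BJ)/def2-SVP in the gas phase wherever nothing else is named, with each barrier counted from the separated molecules. Take the single points in turn. Going from B3LYP-D3(BJ)/def2-SVP to M06-2X/6-31G(d)//B3LYP-D3(BJ)/def2-SVP, in electronic energy in the gas phase, raises the barrier, counted from the separated molecules, by 3.3 kcal/mol. For the second of them, going from B3LYP-D3(BJ)/def2-SVP to ωB97X-D/def2-SVP//B3LYP-D3(BJ)/def2-SVP, in electronic energy in the gas phase, raises the barrier, counted from the separated molecules, by 3.8 kcal/mol.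

Now for the heights themselves: keeping the structures of the saddle point and of the minima on both sides as B3LYP-D3(BJ)/def2-SVP gave them, the barrier in electronic energy above the separated molecules in the gas phase is 15.6 kcal/mol at B3LYP-D3(BJ)/def2-SVP, 18.9 kcal/mol at M06-2X/6-31G(d) and 19.4 kcal/mol at ωB97X-D/def2-SVP.

Each level also has its own figure for the whole step, from the starting molecules to the product. The calculation gives a reaction energy of -35.8 kcal/mol in electronic energy between the separate, relaxed molecules of the two sides at B3LYP-D3(BJ)/def2-SVP in the gas phase. Next in the same order comes a reaction energy of -45.5 kcal/mol in electronic energy between the separate, relaxed molecules of the two sides at M06-2X/6-31G(d)//B3LYP-D3(BJ)/def2-SVP in the gas phase. The list closes with a reaction energy of -41.7 kcal/mol in electronic energy between the separate, relaxed molecules of the two sides at ωB97X-D/def2-SVP//B3LYP-D3(BJ)/def2-SVP in the gas phase.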